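Notes to self, starting with the groups at the reacting atoms, read straight off the drawing: `O=c1o[cH:5][cH:4][cH:8][c:7]1F.C[C:6]#[C:9]C=O>>C[C:6]1=[C:9](C=O)[C@H:5]2OC(=O)[C@:7]1(F)[CH:8]=[CH:4]2`. As drawn, from left to right, this step is a Diels-Alder reaction of a 2-pyrone with an alkyne.

In the pyrone `O=c1o[cH:5][cH:4][cH:8][c:7]1F`, C7 carries fluorine and is bonded to the ring's carbonyl carbon, while C5 carries hydrogen and is bonded to the ring oxygen. C4 and C8 each carry one hydrogen and link those two atoms on the other side of the ring. In the alkyne `C[C:6]#[C:9]C=O`, C6 carries a methyl group and C9 an aldehyde group. The product `C[C:6]1=[C:9](C=O)[C@@H:5]2[CH:4]=[CH:8][C@@:7]1(F)C(=O)O2` is a single bicyclic molecule: C5 and C7 are the bridgeheads, joined by three bridges of two atoms each, namely C6 and C9, C8 and C4, and the ring oxygen with the carbonyl carbon. Two bonds form: C7-C6 and C5-C9. Nothing breaks as drawn. Written with alternating bonds, the pyrone has double bonds at C4-C5 and C7-C8; each drops to a single bond, and C8-C4 rises to a double bond. C6-C9 is triple in the alkyne and double in the product. The four neighbours of C7 in the product are fluorine, the carbonyl carbon, C6 and C8; those of C5 are hydrogen, the ring oxygen, C4 and C9.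

Only the level of the energy changes: the geometries are those of B3LYP-D3(BJ)/def2-SVP; a reaction energy is the difference between the separate, relaxed molecules of the two sides; the comparison is of electronic energies in the gas phase. This step's reaction energy is -39.8 kcal/mol at M06-2X/def2-TZVP and -44.8 kcal/mol at ωB97M-V/def2-TZVP; the shift is -5.0 kcal/mol. For this class (389 counted steps), shifts run from -5.9 kcal/mol to -4.3 kcal/mol in eight cases of ten, with a median of -4.9 kcal/mol; among those counted, this step lies inside that span. For a further step of this class, the reaction energy at ωB97M-V/def2-TZVP is estimated as the one at M06-2X/def2-TZVP less 4.9 kcal/mol, give or take 1.0 kcal/mol, as far as that span reaches from the median; such a margin covers the move from one level to the other and says nothing of the error left at the second. For this step the rule yields -39.8 kcal/mol less 4.9 kcal/mol, that is -44.7 kcal/mol; the calculation at ωB97M-V/def2-TZVP has -44.8 kcal/mol, 0.1 kcal/mol away, inside the margin.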